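Let us put the reaction on the board: `Clc1ccccc1[N:4]=[N+:2]=[N-:7].FC(F)(F)[C:8]#[C:1]C(F)(F)F>>FC(F)(F)[c:8]1[n:4](-c2ccccc2Cl)[n:2][n:7][c:1]1C(F)(F)F`. On the left, N4 carries a benzene ring with a chlorine on the carbon next to the point of attachment, N2 stands in the middle of the azide, and N7 stands at its free end. On the alkyne, C8 and C1 each carry a trifluoromethyl group, so the two ends are drawn alike. N4-C8 and N7-C1 are the bonds that must form. The product on the right holds a five-membered ring.

As drawn, from left to right, this step is a 1,3-dipolar cycloaddition of an azide to an alkyne.

From the structures one would expect the azide to bend and the alkyne to distort before bonding repays the cost. The two trifluoromethyl groups should make the alkyne a better partner for the terminal nitrogen, and the forecaster expected that to lower the barrier. The forecaster judged the effect of the chlorine-bearing ring to be small. The forecaster reasoned that two pi bonds would be traded for two sigma bonds and that the azide would lose its inherent instability. It thought the substituents of the product would take a part of that gain back.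

Now we take up the numbers. The setting, unless another is named: electronic energy, ωB97M-V/def2-TZVP//B3LYP-D3(BJ)/def2-SVP, the gas phase, with a barrier measured from the separated molecules. The calculation finds a barrier that comes to 10.9 kcal/mol in electronic energy above the separated molecules at ωB97M-V/def2-TZVP//B3LYP-D3(BJ)/def2-SVP in the gas phase. On the height of that climb, the blind forecast of 19.0 kcal/mol for the barrier in electronic energy above the separated molecules at ωB97M-V/def2-TZVP//B3LYP-D3(BJ)/def2-SVP in the gas phase turned out 8.1 kcal/mol too high.

We go through the kinds of energy in turn. Zero-point energy comes next, and with it we write down a barrier that comes to 11.5 kcal/mol in electronic energy with zero-point energy above the separated molecules at ωB97M-V/def2-TZVP//B3LYP-D3(BJ)/def2-SVP in the gas phase. Enthalpy gives a barrier that comes to 11.2 kcal/mol in enthalpy above the separated molecules at ωB97M-V/def2-TZVP//B3LYP-D3(BJ)/def2-SVP in the gas phase. For free energy we have a barrier that comes to 24.8 kcal/mol in free energy (harmonic, 1 atm) above the separated molecules at ωB97M-V/def2-TZVP//B3LYP-D3(BJ)/def2-SVP in the gas phase. Treating the low modes after Grimme, we arrive at a barrier that comes to 25.5 kcal/mol in free energy (low modes after Grimme, 1 atm) above the separated molecules at ωB97M-V/def2-TZVP//B3LYP-D3(BJ)/def2-SVP in the gas phase. A standard state is the fixed concentration assigned to each dissolved molecule when its free energy is quoted. On that footing the harmonic treatment gives a barrier that comes to 22.9 kcal/mol in free energy (harmonic, 1 M) above the separated molecules at ωB97M-V/def2-TZVP//B3LYP-D3(BJ)/def2-SVP in the gas phase. The Grimme treatment gives a barrier that comes to 23.6 kcal/mol in free energy (low modes after Grimme, 1 M) above the separated molecules at ωB97M-V/def2-TZVP//B3LYP-D3(BJ)/def2-SVP in the gas phase.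

Now we keep the geometries and ask the same question at other levels. With the saddle point and the minima on both sides kept as optimised at B3LYP-D3(BJ)/def2-SVP, the barrier in electronic energy above the separated molecules in the gas phase comes to 6.4 kcal/mol at B3LYP-D3(BJ)/def2-SVP, 9.2 kcal/mol at M06-2X/6-31G(d), 10.1 kcal/mol at PBE0-D3(BJ)/def2-TZVP, 14.5 kcal/mol at ωB97X-D/def2-TZVP and 10.9 kcal/mol at ωB97M-V/def2-TZVP. Set against the geometry's own level, going from B3LYP-D3(BJ)/def2-SVP to M06-2X/6-31G(d)//B3LYP-D3(BJ)/def2-SVP, in electronic energy in the gas phase, raises the barrier, counted from the separated molecules, by 2.8 kcal/mol. In the same comparison, going from B3LYP-D3(BJ)/def2-SVP to PBE0-D3(BJ)/def2-TZVP//B3LYP-D3(BJ)/def2-SVP, in electronic energy in the gas phase, raises the barrier, counted from the separated molecules, by 3.7 kcal/mol. Going from B3LYP-D3(BJ)/def2-SVP to ωB97X-D/def2-TZVP//B3LYP-D3(BJ)/def2-SVP, in electronic energy in the gas phase, raises the barrier, counted from the separated molecules, by 8.1 kcal/mol.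

Where does the step lead? We find a reaction energy that comes to -74.2 kcal/mol in electronic energy between the minima at the two ends of the path at ωB97M-V/def2-TZVP//B3LYP-D3(BJ)/def2-SVP in the gas phase. We also note a reaction energy that comes to -68.9 kcal/mol in electronic energy between the minima at the two ends of the path at B3LYP-D3(BJ)/def2-SVP in the gas phase. We can add a reaction energy that comes to -79.4 kcal/mol in electronic energy between the separate, relaxed molecules of the two sides at ωB97M-V/def2-TZVP//B3LYP-D3(BJ)/def2-SVP in the gas phase. The blind forecast of -52.0 kcal/mol for the reaction energy in electronic energy between the separate, relaxed molecules of the two sides at ωB97M-V/def2-TZVP//B3LYP-D3(BJ)/def2-SVP in the gas phase turned out 27.4 kcal/mol too high.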